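On seeing the two structures, the forecaster thought that the silyloxy group would be the main accelerator of this step. The step as drawn is `C[Si](C)(C)O[C:3](=[CH2:1])[O:7][CH2:9]/[CH:8]=[CH:6]/Br>>C[Si](C)(C)O[C:3]([CH2:1][C@@H:6](Br)[CH:8]=[CH2:9])=[O:7]`. The step drawn here, read from left to right, is a Claisen-type [3,3]-sigmatropic rearrangement of an allyl vinyl or allyl aryl ether, sulfide or amine.

Read from the drawing, C1 is a methylene end attached to C3, and C3 bears the silyloxy group. C9 is the methylene carbon that ties O7 to C8, and C6 carries the bromine on both sides of the arrow. C1-C6 forms and O7-C9 breaks in the same step. C3-O7 rises to a double bond and C9-C8 rises to a double bond, while C1-C3 drops to a single bond and C8-C6 drops to a single bond.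

The forecaster reasoned that the silyloxy group would make C1 strongly nucleophilic. It reasoned that the same group would polarise the transition state into an ester-enolate-like fragment and an allyl-cation-like fragment. That polarisation should bring the barrier below that of a simple allyl vinyl ether. The forecaster argued that the bromine on C6 would work against the cationic character on the allyl fragment, and that it would push the barrier up a little. The forecaster concluded with a single figure for the barrier.

For the geometry, the forecaster expected O7-C9 to loosen ahead of C1-C6. O7-C9 should be stretched beyond a normal single bond, and C1-C6 should remain longer still. The forecaster reasoned that both partial bonds would stand away from their final values, and that the carbonyl would be at an initial stage of forming. The forecaster concluded that the transition state would sit midway between reactant and product and would count as central.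

The calculation can now be taken up point by point, beginning with the energy. For the figures that come, unless something else is named, barriers are counted from the reactant at its lowest located minimum and given in electronic energy, in the gas phase, at PBE0-D3(BJ)/def2-TZVP//B3LYP-D3(BJ)/def2-SVP. In the calculation, the barrier in electronic energy above the reactant at its lowest located minimum in the gas phase, always with the saddle point and the minima on both sides as optimised at B3LYP-D3(BJ)/def2-SVP, comes to 21.2 kcal/mol at B3LYP-D3(BJ)/def2-SVP, 18.9 kcal/mol at B3LYP-D3(BJ)/6-31G(d), 25.9 kcal/mol at M06-2X/6-31G(d), 26.7 kcal/mol at ωB97X-D/def2-TZVP and 22.7 kcal/mol at PBE0-D3(BJ)/def2-TZVP. The blind forecast of 24.0 kcal/mol for the barrier in electronic energy above the reactant at its lowest located minimum at PBE0-D3(BJ)/def2-TZVP//B3LYP-D3(BJ)/def2-SVP in the gas phase came out 1.3 kcal/mol too high, which counts as a hit. The step as a whole comes with a -35.2 kcal/mol reaction energy at PBE0-D3(BJ)/def2-TZVP//B3LYP-D3(BJ)/def2-SVP in the gas phase, in electronic energy, between the reactant and the product, each at its lowest located minimum.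

Geometry comes next. The path has a single stage. At the saddle point the six atoms C1, C3, O7, C9, C8 and C6 lie roughly as in the chair form of cyclohexane. This structure carries a single imaginary frequency of 483i cm-1, and of the stretching of the two forming and breaking bonds in the imaginary mode, O7-C9 makes up 63%. The forming bond has a C1-C6 distance of 2.42 Å at the transition state, and the forecast of 2.25 Å for C1-C6 came out 0.17 Å too short. The path closes with a C1-C6 distance of 1.53 Å at the product end of the path. On the side of the breaking bond, the path opens with an O7-C9 distance of 1.43 Å at the reactant end of the path and passes through an O7-C9 distance of 1.87 Å at the transition state. The forecast of 2.00 Å for O7-C9 came out 0.13 Å too long, which counts as a hit.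

The remaining question is where the saddle point stands between the two ends. By bond order is meant the Wiberg bond order in the IAO basis, by charge the IAO charge, at B3LYP-D3(BJ)/def2-SVP. The bonds drawn as forming and breaking carry a bond order of 0.27 for C1-C6 at the transition state and a bond order of 0.47 for O7-C9. Among the other ring bonds, the optimised structure has a bond order of 1.30 for C3-O7 and a bond order of 1.33 for C9-C8. Beside them stand a bond order of 1.48 for C1-C3 and a bond order of 1.56 for C8-C6. In terms of progress, C1-C6 has covered 27% of the way to its product bond order, and O7-C9 has covered 49% of the way to its product bond order. At the transition state, O7-C9 is further along than C1-C6. On average the two forming and breaking bonds stand at 38% of their change in bond order at the transition state, with a synchronicity of 0.72 at the transition state. The blind forecast that the transition state would be central does not hold: the transition state is early.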